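Which bonds have to be made and broken in `C[C:1](=[S:9])[O:7][c:5]1ccc(-c2ccc(Cl)cc2)cc1>>C[C:1]([S:9][c:5]1ccc(-c2ccc(Cl)cc2)cc1)=[O:7]`?

C5-S9 has to form and C5-O7 has to break. As drawn, from left to right, this step is a 1,3 shift of an aryl group from oxygen to sulfur in O-aryl thiono compounds.

Start with the left side, `C[C:1](=[S:9])[O:7][c:5]1ccc(-c2ccc(Cl)cc2)cc1`. C1 is a carbon bearing a methyl group, with a double bond to S9 and a single bond to O7. O7 is the bridge from C1 to C5, and C5 is a carbon of a benzene ring. In the para position to C5 stands a second benzene ring, joined to the first by a single carbon-carbon bond, and this second ring carries a chlorine atom para to that link. The molecule is a thiono ester of acetic acid, with the chlorobiphenyl unit on its single-bonded oxygen.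

Now the right side, `C[C:1](=[O:7])[S:9][c:5]1ccc(-c2ccc(Cl)cc2)cc1`. This molecule is a thioester of acetic acid. C1 bears its methyl group, a double bond to O7 and a single bond to S9, and S9 is the bridge from C1 to C5. C1-S9 drops to a single bond, and O7-C1 rises to a double bond.

Look closely at the reacting atoms. C5 has two ring carbons as neighbours and carries no hydrogen, and neither O7 nor S9 carries a hydrogen on either side. C1 is the carbon bonded to both of these heteroatoms on both sides. In the reactant S9 is the terminal atom, bonded to C1 alone; in the product O7 has that place.

The comparison is of electronic energies in the gas phase; the geometries come from B3LYP-D3(BJ)/def2-SVP and stay the same at both levels; by reaction energy is meant the difference between the reactant and the product, each at its lowest located minimum. At B3LYP-D3(BJ)/def2-SVP this step's reaction energy is -11.1 kcal/mol; at B3LYP-D3(BJ)/def2-TZVP it is -13.5 kcal/mol; the shift is -2.4 kcal/mol. Within the class, over 253 counted steps, the median shift is -2.4 kcal/mol, with eight of ten between -2.9 kcal/mol and -2.2 kcal/mol; this step is among those counted and lies inside that span. On a further step of the class, take 2.4 kcal/mol off its reaction energy at B3LYP-D3(BJ)/def2-SVP to estimate the one at B3LYP-D3(BJ)/def2-TZVP, give or take 0.5 kcal/mol, as far as that span reaches from the median; the margin is on the shift between the two levels alone, not on how accurate either level is. Worked on this step, -11.1 kcal/mol less 2.4 kcal/mol makes -13.5 kcal/mol: the value at B3LYP-D3(BJ)/def2-TZVP, to the tenth; taken over unchanged, the value at B3LYP-D3(BJ)/def2-SVP would lie 2.4 kcal/mol from the one at B3LYP-D3(BJ)/def2-TZVP.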